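The reaction as drawn is `CC(C)O[C:7](=[O:6])[CH:5]=[C:8]=[O:4].[CH:2]#[CH:3]>>CC(C)O[c:7]1[o:6][cH:2][cH:3][c:8](=[O:4])[cH:5]1`. The step drawn here, read from left to right, is a [4+2] cycloaddition of an alpha-oxoketene with an alkyne to a 4H-pyran-4-one. In `CC(C)O[C:7](=[O:6])[CH:5]=[C:8]=[O:4]`, C7 is the carbonyl carbon of an isopropyl ester: it bears the isopropoxy group through a single bond and O6 through a double bond. Next to it stands C5, which carries one hydrogen and is double-bonded to C8. C8 is the central carbon of the ketene unit, with double bonds to C5 and to O4 and no hydrogen. The chain O6, C7, C5, C8 thus has the carbonyl oxygen O6 at one end and the ketene carbon C8 at the other. The alkyne `[CH:2]#[CH:3]` is ethyne: C2 and C3 are joined by a triple bond, and each bears one hydrogen and no other group. Two bonds form in this step. O6-C2 joins the ester's carbonyl oxygen to one alkyne carbon, and C8-C3 joins the ketene carbon to the other alkyne carbon. Within the chain, O6-C7 drops to a single bond, C7-C5 rises to a double bond and C5-C8 drops to a single bond. The triple bond C2-C3 drops to a double bond. The product `CC(C)O[c:7]1[cH:5][c:8](=[O:4])[cH:3][cH:2][o:6]1` contains a new six-membered ring of O6, C2, C3, C8, C5 and C7. O6 is now the ring oxygen, C7 bears the isopropoxy group as a ring carbon, and C8 is the ring's carbonyl carbon, bearing O4. Geometries from B3LYP-D3(BJ)/def2-SVP; on them electronic energies in the gas phase, barriers from the separated molecules. At M06-2X/def2-TZVP this step's barrier is 26.6 kcal/mol, at ωB97M-V/def2-TZVP 25.5 kcal/mol: a move by -1.1 kcal/mol. The class's own record, 127 steps computed alike: a median move of -1.0 kcal/mol, eight of ten from -1.6 kcal/mol to -0.3 kcal/mol: this step lies inside that span. Add the class's median to a barrier at M06-2X/def2-TZVP: in eight of ten or more of these steps the sum lay within 0.7 kcal/mol of the barrier at ωB97M-V/def2-TZVP; on a next step of the class allow for as much. This step's own sum, 25.6 kcal/mol, misses its barrier at ωB97M-V/def2-TZVP by 0.1 kcal/mol: within the allowance; with nothing added the two barriers lie 1.1 kcal/mol apart; this step is itself among the 127 steps counted.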